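`C[C:9]1=[C:2](c2ccccn2)[N:3](C)[C:5](=[O:8])[C:7]1=O`

The reactant is a five-membered ring of four carbons and one nitrogen, with N3, C2, C9, C7 and C5 in sequence. N3 carries a methyl group, C9 carries a second methyl group, and C2 carries a six-membered ring of five carbons and one nitrogen, joined through the carbon next to that nitrogen. C2 and C9 share the one double bond of the five-membered ring. C5 and C7 are neighbouring carbonyl carbons: C5, double-bonded to O8, is also bonded to N3 and so belongs to an amide, whereas C7 is a ketone carbon between C5 and C9. The reaction as drawn is `C[C:9]1=[C:2](c2ccccn2)[N:3](C)[C:5](=[O:8])[C:7]1=O>>C[C:9](/[C:2](c1ccccn1)=[N:3]/C)=[C:7]=O.[C-:5]#[O+:8]`.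

Reading across the arrow, C5 and O8 leave as carbon monoxide, `[C-:5]#[O+:8]`, with a negative formal charge on C5 and a positive one on O8. C5 must lose both of its ring bonds, so N3-C5 breaks and C5-C7 breaks. C5-O8 rises to a triple bond. What remains is the open chain `C/[N:3]=[C:2](/[C:9](C)=[C:7]=O)c1ccccn1`. At N3, N3-C2 rises to a double bond. The result is an imine with the methyl group still on N3 and the six-membered ring still on C2. At the other cut end, C7-C9 rises to a double bond, and C7, which keeps its own oxygen, becomes the central carbon of a ketene. C9-C2 drops to a single bond, and this link joins the imine to the ketene. The six-membered ring and both methyl groups keep all their bonds as drawn. How high, then, is the saddle point of this fragmentation?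

No structure was relaxed in a solvent: each number there rests on single points at the gas-phase geometries and is set against the gas phase; energies are electronic, at B3LYP-D3(BJ)/def2-SVP, the barrier counted from the minimum at the reactant end of the path; 0.5 kcal/mol or less counts as about the same. In the calculation the step has a barrier of 52.2 kcal/mol in the gas phase. This saddle point connects the ring at one end of the path with the open chain and carbon monoxide at the other. In acetonitrile the conductor-like model raises the barrier by 4.0 kcal/mol and SMD raises it by 5.8 kcal/mol. In toluene the conductor-like model raises the barrier by 2.1 kcal/mol and SMD raises it by 4.3 kcal/mol. Acetonitrile leaves the barrier 1.9 kcal/mol above where toluene leaves it, both in the conductor-like model. Charges are IAO charges. The labelled atoms are N3, C2, C9, C7 and C5 of the ring as drawn in the reactant, with O8 on C5; at them N3-C5 and C5-C7 break, N3-C2 and C7-C9 rise to double bonds, C9-C2 drops to a single bond and C5-O8 rises to a triple bond. The labelled atoms bear about as much charge, whatever its sign, at the transition state as at the reactant end of the path. Take 100 steps computed alike whose labelled atoms bear about as much charge, signs aside, at the transition state: acetonitrile in the conductor-like model lowers the barrier in 51 of them, leaves it about the same in 33 and raises it in 16; this step is among the 16 with the higher barrier; in SMD acetonitrile raises this step's barrier.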